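`CO[C:2](=[CH2:4])/[CH:3]=[CH:9]/C.C[C:5]#[C:6]C#N>>CO[C:2]1=[CH:3][C@@H:9](C)[C:6](C#N)=[C:5](C)[CH2:4]1`

`CO[C:2](=[CH2:4])/[CH:3]=[CH:9]/OC(C)=O.C[C:5]#[C:6]C#N>>CO[C:2]1=[CH:3][C@H:9](OC(C)=O)[C:6](C#N)=[C:5](C)[CH2:4]1`

As drawn, from left to right, either reaction is a Diels-Alder reaction with an alkyne as the dienophile.

Both the methyl member and the acetoxy member use the same alkyne, whose triple bond C5-C6 carries a methyl group on C5 and a cyano group on C6. Both also share the frame of the diene: the four carbons C4, C2, C3 and C9 stand in a row, with double bonds C4-C2 and C3-C9 joined through the single bond C2-C3, a methoxy group on C2, and C4 as a methylene end. Two bonds form, C4-C5 and C9-C6, and no bond breaks outright. In the same step, C4-C2 and C3-C9 each drop to a single bond, C2-C3 rises to a double bond, and C5-C6 drops to a double bond. The one group that is changed stands on C9: a methyl group in the methyl member, and an acetoxy group, bound through its oxygen, in the acetoxy member. C9 gains a bond in the reaction, and the changed group sits directly on this atom. Each product is a cyclohexadiene, a six-membered ring of C2, C3, C9, C6, C5 and C4. In it the methoxy group remains on C2, the methyl group on C5 and the cyano group on C6, while C9, now a ring carbon with one hydrogen, bears the changed group.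

Two barriers that lie 1.0 kcal/mol or less apart count as too close to call; the geometries come from the gas phase for both media; either member's barrier starts from the separated molecules; all barriers here are electronic energies from one level, B3LYP-D3(BJ)/def2-SVP. The barriers in the gas phase are 14.4 kcal/mol for the methyl member and 12.6 kcal/mol for the acetoxy member: the acetoxy member has the lower barrier, by 1.8 kcal/mol. In a conductor-like polarizable continuum model of acetonitrile one finds a barrier of 12.9 kcal/mol for the methyl member and of 13.5 kcal/mol for the acetoxy member; at 0.6 kcal/mol apart the two are too close to call. The barriers move by -1.5 kcal/mol for the methyl member and by +0.9 kcal/mol for the acetoxy member between the gas phase and the conductor-like model of acetonitrile; with its sign, as the acetoxy member's barrier less the methyl member's, the gap reads -1.8 kcal/mol and then +0.6 kcal/mol: a move of 2.4 kcal/mol. Taking the counted pairs of the class together, 195 pairs of 214 reactions, a barrier's move has a median size of 0.7 kcal/mol, a gap's move one of 0.5 kcal/mol, and eight of ten gaps move by no more than 0.9 kcal/mol; 122 of the pairs have a gap that is called in the gas phase: in the conductor-like model of acetonitrile the order is kept in 108 of these, turned round in none and too close to call in 14; the class's count takes in this pair too. With a further pair of the class in view, the gap in the conductor-like model of acetonitrile is estimated as the gap in the gas phase, plus or minus 0.9 kcal/mol in eight cases of ten; a single barrier moves further, though by less than twice as much: 0.7 kcal/mol in the median against 0.5 kcal/mol; how true the continuum model is lies outside these numbers. This pair's gap moves by 2.4 kcal/mol, beyond the allowance of 0.9 kcal/mol; the order of the two is called in the gas phase and too close to call in the conductor-like model of acetonitrile.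

How often such an estimate holds was counted on some computed cases of the class; for further cases it may hold less often.

B3LYP-D3(BJ)/def2-SVP puts the gas-phase barriers too low: on the same geometries ωB97M-V/def2-TZVP gives 23.2 kcal/mol for the methyl member and 20.8 kcal/mol for the acetoxy member.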